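`CO[C:2]1=[CH:8][C@@H:4]2[CH:3]=[CH:5][C@@:6]1(C)[C:11](=O)[O:1]2`

Notes to self on this bridged bicycle. C6 is a quaternary bridgehead: it carries the methyl group and is bonded to C2, C5 and the carbonyl carbon C11. C4 is the other bridgehead: it carries one hydrogen and is bonded to C3, C8 and the ring oxygen O1. The methoxy group sits on C2, which is double-bonded to C8, and the second double bond joins C3 and C5. C11 and O1 are bonded to each other and form the bridge between C6 and C4.

The step as drawn: `CO[C:2]1=[CH:8][C@@H:4]2[CH:3]=[CH:5][C@@:6]1(C)[C:11](=O)[O:1]2>>CO[c:2]1[c:6](C)[cH:5][cH:3][cH:4][cH:8]1.O=[C:11]=[O:1]`.

The step drawn here, read from left to right, is a retro-Diels-Alder loss of carbon dioxide from the bicyclic adduct of a 2-pyrone and an alkyne.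

Two bonds break, C6-C11 and C4-O1. C11 leaves with O1 as carbon dioxide, and the six carbons stay behind as a benzene ring with the methoxy group on C2 and the methyl group on C6.

From the structures one would expect the two breaking bonds to differ. The forecaster reasoned that C4-O1 should be the weaker, mistakenly taking a carbon-oxygen single bond to be in itself weaker than a carbon-carbon one, when the two are typically of similar strength. It argued that C4 would be stabilised by the neighbouring alkene and by the methoxy group through C8 and C2. The forecaster judged that C6-C11 would have no such easy polarisation. The carbon-oxygen bond was expected to stretch first, with the carbon-carbon bond following. The forecaster pictured this as a single motion in one stage, with one transition state and no intermediate. For the height, the forecaster reasoned that the carbon-oxygen bond it took to be weak and the arene being formed should keep the barrier down, and that the methoxy group should lower it a little further. It reasoned that a stretched carbon-oxygen bond balanced against a strong driving force should place the transition state at the centre of the path.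

Now the path. For everything below, the level is B3LYP-D3(BJ)/def2-SVP in the gas phase and the energies are given in electronic energy, unless something else is named; a barrier is counted from the minimum at the reactant end of the path. The charges are IAO charges and the bond orders are of Wiberg's kind, in the IAO basis.

The blind forecast that the path would run in one stage holds: the path runs in one stage.

Where does the transition state lie? The transition state lies at 33% of the stretch of the path in which the bonds change.

The bonds to look at there are C6-C11 and C4-O1: 33% into the stretch of the path in which the bonds change, the electronic energy at B3LYP-D3(BJ)/def2-SVP in the gas phase stands at 12.4 kcal/mol above the minimum at the reactant end of the path; C6-C11 is 1.75 Å long (bond order 0.66), C4-O1 is 1.92 Å long (0.44).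

How high is the climb? With the larger basis, the calculation arrives at a barrier of 17.2 kcal/mol in electronic energy above the minimum at the reactant end of the path at ωB97M-V/def2-TZVP//B3LYP-D3(BJ)/def2-SVP in the gas phase. On the path itself there stands a barrier of 12.4 kcal/mol in electronic energy above the minimum at the reactant end of the path at B3LYP-D3(BJ)/def2-SVP in the gas phase. The blind forecast of 26.0 kcal/mol for the barrier in electronic energy above the minimum at the reactant end of the path at B3LYP-D3(BJ)/def2-SVP in the gas phase came out 13.6 kcal/mol too high.

Now the place of the saddle point on the bond-order scale. The blind forecast that the transition state would be central does not hold: the two breaking bonds have made 37% of their change in bond order at the transition state, on average: by that measure (under 40% early, over 60% late) it is early; where it lies on the way, in per cent of the stretch, is another measure.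

Do the two bonds change together or one after the other? The blind forecast that C4-O1 would change before C6-C11 along the path holds: along the path C6-C11 lags behind C4-O1. C4-O1 is half changed at 33% of the stretch of the path in which the bonds change, while C6-C11 is half changed at 51% of that stretch.

The same two bonds once more, C6-C11 and C4-O1, at the next point: 76% into the stretch of the path in which the bonds change, the electronic energy at B3LYP-D3(BJ)/def2-SVP in the gas phase stands at 10.5 kcal/mol below the minimum at the reactant end of the path; C6-C11 is 2.17 Å long (bond order 0.19), C4-O1 is 2.27 Å long (0.06).

At 76% of that stretch the path is not yet at its end: the energy there lies 40.3 kcal/mol above the minimum at the product end of the path.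

The step comes with a -50.8 kcal/mol reaction energy in electronic energy between the minima at the two ends of the path at B3LYP-D3(BJ)/def2-SVP in the gas phase.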